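`CC(C)(C)[C:9]1=[C:2](C)[CH2:5][S@:1](=O)[O:3][CH2:7]1>>CC(C)(C)[C:9]([C:2](C)=[CH2:5])=[CH2:7].O=[S:1]=[O:3]`

`COC(=O)[C:9]1=[C:2](C)[CH2:5][S@@:1](=O)[O:3][CH2:7]1>>COC(=O)[C:9]([C:2](C)=[CH2:5])=[CH2:7].O=[S:1]=[O:3]`

One class holds both reactions shown: taken from left to right as drawn, either one is a retro-hetero-Diels-Alder loss of sulfur dioxide from a sultine to a diene.

In both reactions the left-hand side is one molecule, a ring of six atoms running S1, O3, C7, C9, C2, C5 and back to S1, with a methyl group on C2 and a further oxygen on S1. The right-hand side is two molecules in both: sulfur dioxide, made of S1, O3 and that further oxygen, and a diene whose chain runs C5, C2, C9, C7. Two bonds of the ring break, C5-S1 and C7-O3. C5-C2 rises to a double bond, and so does C9-C7. O3-S1 also rises to a double bond. C2-C9, the double bond of the ring, drops to a single bond. The group that is changed stands on C9: a tert-butyl group in the tert-butyl member, a methoxycarbonyl group in the methoxycarbonyl member. On the left-hand side C9 is a ring carbon, double-bonded to C2 and next to C7, which carries O3. On the right-hand side C9 is an inner carbon of the diene. On each side the group therefore sits directly on an atom whose bonds change.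

The reaction energies compared come from the single level B3LYP-D3(BJ)/def2-SVP, for the gas phase; reactants and products keep the structures optimised at B3LYP-D3(BJ)/def2-SVP, where their harmonic frequencies are computed as well; either member's reaction energy is a difference between the separate, relaxed molecules of the two sides: right-hand side less left-hand side; lower means more negative or less positive, and a lower member is named only where the two differ by more than 1.0 kcal/mol; each free energy is that of ideal gases at 1 atm and 298.15 K; one molecule ends as two in both reactions: translation and rotation are gained at the cost of vibration, a gain of entropy that the free energy counts and the electronic energy does not. For the reaction energy in electronic energy the calculation returns 14.6 kcal/mol for the tert-butyl member and 16.9 kcal/mol for the methoxycarbonyl member: the tert-butyl member is lower in reaction energy by 2.3 kcal/mol. In free energy the tert-butyl member shows a reaction energy of -2.4 kcal/mol, the methoxycarbonyl member one of 1.0 kcal/mol; the difference comes to 3.4 kcal/mol, and the lower value belongs to the tert-butyl member. Subtracting the tert-butyl member's reaction energy from the methoxycarbonyl member's gives the energy of a formal exchange: the methoxycarbonyl member's reaction forwards, the tert-butyl member's backwards. From electronic energy to free energy, -17.0 kcal/mol is the shift of the tert-butyl member's reaction energy and -15.9 kcal/mol that of the methoxycarbonyl member's; the difference was +2.3 kcal/mol and becomes +3.4 kcal/mol: a change of 1.1 kcal/mol. Within the class (306 counted pairs from 266 reactions), this change of the kind of energy shifts a reaction energy by 16.2 kcal/mol and the difference within a pair by 0.4 kcal/mol, median sizes; in eight pairs out of ten the difference changes by at most 0.7 kcal/mol; a lower member is named in electronic energy in 159 pairs; in free energy that member stays lower in 138, gives way in none, and the call is too close in 21; this pair is one of the pairs counted for the class. Looking ahead to the next pair of this class, the difference in electronic energy serves as the estimate in free energy, to within 0.7 kcal/mol eight times out of ten; in 138 of the 159 ranked pairs the lower member stays the same; single reaction energies are shifted at least twice as much, 16.2 kcal/mol against 0.4 kcal/mol in the median; what is measured is the change of the kind of energy, not the error of the harmonic treatment. The rule, applied to this pair, misses by 1.1 kcal/mol, outside the 0.7 kcal/mol allowed; the ranking is the same both times: the tert-butyl member lies lower in electronic energy and in free energy.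

How often such an estimate holds was counted on some computed cases of the class; for further cases it may hold less often.

Oxidised sulfur needs a larger basis than def2-SVP. B3LYP-D3(BJ)/def2-SVP puts the electronic reaction energies too high: on the same geometries ωB97M-V/def2-TZVP gives +7.1 kcal/mol for the tert-butyl member and +9.9 kcal/mol for the methoxycarbonyl member. In free energy that makes -6.0 kcal/mol for the methoxycarbonyl member, which is downhill, not uphill.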